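The question is which bonds change in this step, between which labelled atoms, and what sits on those atoms. The reaction as drawn is `C[c:9]1[n:7][n:4][n:6](C2CC2)[n:5]1>>C[C:9]#[N+:5][N-:6]C1CC1.[N:7]#[N:4]`: a methyl group sits on C9 and a cyclopropyl group on N6. As drawn, from left to right, this step is a loss of dinitrogen from a 2,5-disubstituted tetrazole to a nitrile imine.

The reactant `C[c:9]1[n:7][n:4][n:6](C2CC2)[n:5]1` is a five-membered ring of one carbon and four nitrogens, linked in the sequence C9, N7, N4, N6, N5 and back to C9. C9 is the sole carbon of that ring and bears the methyl group, and its two ring neighbours are N7 and N5. N6 bears the cyclopropyl group, and its two ring neighbours are N4 and N5. N7, N4 and N5 carry no substituent. Neither substituent has a bond that changes in this step: the methyl carbon stays on C9, and the cyclopropyl group stays on N6.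

Two bonds break, C9-N7 and N6-N4. N7 and N4, bonded to each other in the ring, leave as `[N:7]#[N:4]`, in which N4-N7 is a triple bond. The remaining ring atoms, C9, N5 and N6, stay linked as the open chain of `C[C:9]#[N+:5][N-:6]C1CC1`. New in that chain is the triple bond C9-N5, with a formal positive charge on N5 and a formal negative charge on N6. The cyclopropyl ring is the one ring left in this product.

Gas phase, electronic energies, barriers from the reactant at its lowest located minimum; the geometries come from B3LYP-D3(BJ)/def2-SVP. From B3LYP-D3(BJ)/def2-SVP to B3LYP-D3(BJ)/def2-TZVP this step's barrier goes from 43.8 kcal/mol to 40.4 kcal/mol: by -3.4 kcal/mol. The 125 steps of its class computed alike show -3.5 kcal/mol in the median for that change, eight of ten between -3.8 kcal/mol and -3.2 kcal/mol: this step lies inside that span. Add the class's median to a barrier at B3LYP-D3(BJ)/def2-SVP: in eight of ten or more of these steps the sum lay within 0.3 kcal/mol of the barrier at B3LYP-D3(BJ)/def2-TZVP; on a next step of the class allow for as much. Held against this step: the sum, 40.3 kcal/mol, lies 0.1 kcal/mol from the barrier at B3LYP-D3(BJ)/def2-TZVP, 40.4 kcal/mol: inside the allowance.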